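`COC(=O)[CH:8]=[N+:3]=[N-:2].C[C:6](C)=[CH2:4]>>COC(=O)[C@H:8]1[N:3]=[N:2][C:6](C)(C)[CH2:4]1`

`C[CH:8]=[N+:3]=[N-:2].C[C:6](C)=[CH2:4]>>C[C@H:8]1[N:3]=[N:2][C:6](C)(C)[CH2:4]1`

Read from left to right, both reactions drawn here are of one class: each is a 1,3-dipolar cycloaddition of a diazo compound to an alkene.

What stays the same in both reactions is the alkene and the framework of reacting atoms. The alkene has a carbon-carbon double bond C4-C6, with a methylene end at C4 and two methyl groups on C6. Its partner is in each case a diazo compound, its chain C8, N3, N2 drawn with double bonds C8-N3 and N3-N2, a formal positive charge on N3 and a formal negative charge on N2; C8 carries one hydrogen and one other group. Two bonds form, C8-C4 and N2-C6. No bond is drawn as breaking: C8-N3 drops to a single bond, and C4-C6 drops to a single bond. The one group that is changed stands on C8, an atom that takes on a new bond: the methoxycarbonyl member has a methoxycarbonyl group there, joined through its ester carbon, and the methyl member has a methyl group. Each product is a neutral ring of five atoms, running C8, N3, N2, C6, C4, with a double bond between N3 and N2 and with the changed group on C8.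

A barrier means, for both members, the height above the separated molecules; the level and the medium stay the same throughout: B3LYP-D3(BJ)/def2-SVP, in the gas phase; one set of geometries, from B3LYP-D3(BJ)/def2-SVP, serves both kinds of energy, and the harmonic frequencies come from there too; a gap is called only where it is larger than 1.0 kcal/mol; a zero-point-corrected energy holds the electronic energy and the zero-point energy of the harmonic vibrations.

The methoxycarbonyl member comes to a barrier of 16.0 kcal/mol in electronic energy, the methyl member to one of 12.2 kcal/mol; the gap is 3.8 kcal/mol, and the lower barrier is the methyl member's.

The methoxycarbonyl member's barrier stands at 17.3 kcal/mol and the methyl member's at 13.7 kcal/mol in the zero-point-corrected energy: the methyl member has the lower barrier, by 3.6 kcal/mol.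

The change from electronic energy to the zero-point-corrected energy moves the methoxycarbonyl member's barrier by +1.3 kcal/mol and the methyl member's by +1.5 kcal/mol; the gap, the methyl member's barrier less the methoxycarbonyl member's, goes from -3.8 kcal/mol to -3.6 kcal/mol: a move of 0.2 kcal/mol.

Taking the counted pairs of the class together, 124 pairs of 143 reactions, 1.9 kcal/mol is the median size of a barrier's move and 0.2 kcal/mol that of a gap's; eight of ten gaps move by 0.3 kcal/mol or less; counted over the 103 pairs whose gap is called in electronic energy: the same order in the zero-point-corrected energy in 103, the other order in none, too close to call in none; this pair is one of those counted.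

For a further pair of this class, what the gap is in electronic energy serves as the estimate in the zero-point-corrected energy, and eight of ten stay within 0.3 kcal/mol of that; the barriers themselves move at least twice as far: 1.9 kcal/mol in the median against 0.2 kcal/mol; the 0.3 kcal/mol comes from the spread of the gaps' moves and says nothing of the error of the harmonic treatment.

Worked on this pair: a move of 0.2 kcal/mol, within the allowance of 0.3 kcal/mol; the order of the two holds, with the methyl member the lower in electronic energy as in the zero-point-corrected energy.

How often such an estimate holds was counted on some computed cases of the class; for further cases it may hold less often.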